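Chloro member: `C/[N:7]=[N+:5](\C)[N-:2]c1cccc(F)c1.Cl[C:9]#[CH:6]>>C[N:7]1[N:5](C)[N:2](c2cccc(F)c2)[CH:6]=[C:9]1Cl`

Bromo member: `C/[N:7]=[N+:5](\C)[N-:2]c1cccc(F)c1.Br[C:9]#[CH:6]>>C[N:7]1[N:5](C)[N:2](c2cccc(F)c2)[CH:6]=[C:9]1Br`

The two reactions shown share their class: either one, taken from left to right as drawn, is a 1,3-dipolar cycloaddition of an azimine to an alkyne.

The single change between the two reactions is one group: a chlorine atom in the chloro member, a bromine atom in the bromo member. The left-hand side of each reaction holds two separate molecules. One is the azimine, a chain of three nitrogen atoms in the sequence N7, N5, N2. N7 and N5 each carry a methyl group, N2 carries a meta-fluorophenyl ring, and N7 is double-bonded to N5. N5 bears a positive formal charge and N2 a negative one. The other molecule is the alkyne, with a triple bond between C9 and C6 and a hydrogen atom on C6. The right-hand side of each reaction is a single neutral molecule built around a five-membered ring of three nitrogen atoms and two carbon atoms. For both members, the right-hand side has two bonds that the left-hand side lacks: N7-C9 and N2-C6. No bond between the labelled atoms breaks. N7-N5 drops to a single bond, and C9-C6 drops to a double bond. The halogen is bonded directly to C9 on each side: on the left-hand side C9 is an end of the triple bond, and on the right-hand side it is a ring atom bonded to N7 and C6. The changed group therefore stands on an atom whose bonds change.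

The reaction energies compared are electronic ones, for the gas phase; right-hand side less left-hand side, taken between the separate, relaxed molecules of the two sides: that is either member's reaction energy; the structures of reactants and products were optimised once, at B3LYP-D3(BJ)/def2-SVP, and both levels use them; lower means more negative or less positive, and a lower member is named only where the two differ by more than 1.0 kcal/mol.

Taken at M06-2X/def2-TZVP, the reaction energy is -68.2 kcal/mol in the chloro member's case and -58.8 kcal/mol in the bromo member's, so that the chloro member lies 9.4 kcal/mol lower.

At ωB97M-V/def2-TZVP the reaction energy of the chloro member is -71.7 kcal/mol and that of the bromo member -62.3 kcal/mol; the chloro member's reaction energy is the lower of the two, by 9.4 kcal/mol.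

Subtracting the chloro member's reaction energy from the bromo member's gives the energy of a formal exchange: the bromo member's reaction forwards, the chloro member's backwards.

On going from M06-2X/def2-TZVP to ωB97M-V/def2-TZVP the reaction energy of the chloro member shifts by -3.5 kcal/mol, the one of the bromo member by -3.5 kcal/mol: the difference stays at +9.4 kcal/mol, the same to the tenth.

For 570 pairs from 377 reactions of the class, 0.3 kcal/mol is the median size of a difference's change, 2.8 kcal/mol that of a reaction energy's shift; in eight pairs out of ten the change is 0.7 kcal/mol or less; a lower member can be named at M06-2X/def2-TZVP in 473 pairs: at ωB97M-V/def2-TZVP the same member is lower in 444, the other in none, and the call is too close in 29; that count includes this pair.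

If the pair is a new one of this class, the difference at M06-2X/def2-TZVP is kept as the estimate at ωB97M-V/def2-TZVP, with 0.7 kcal/mol either way covering eight cases out of ten; the ranking is kept in 444 of 473 ranked pairs; the 0.3 kcal/mol of a difference compares with 2.8 kcal/mol for a reaction energy on its own: at least double; whether either level is right in itself, these counts do not say.

The rule holds exactly here: the difference is the same to the tenth at both settings; the chloro member stays the lower member, at M06-2X/def2-TZVP and at ωB97M-V/def2-TZVP.

How often such an estimate holds was counted on some computed cases of the class; for further cases it may hold less often.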